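`C[C:7](=[O:1])[C:5](C)=[C:8](C)C`

Both starting materials carry the same chain of four reacting atoms: O1 double-bonded to C7, C7 joined to C5, and C5 double-bonded to C8. C8 bears two methyl groups and C5 bears one, in both compounds. The only thing that changes is the group on C7, the carbonyl carbon: a methyl group in `C[C:7](=[O:1])[C:5](C)=[C:8](C)C`, an amino group in `C[C:8](C)=[C:5](C)[C:7](N)=[O:1]`. C7 takes on no new neighbour, but it sits next to O1, the atom that does.

The step itself can be read off the drawings. C8-O1 forms, closing a ring of four atoms. C5-C8 drops to a single bond, C7-C5 rises to a double bond, and C7-O1 drops to a single bond. The methyl member gives `CC1=C(C)C(C)(C)O1` and the amino member gives `CC1=C(N)OC1(C)C`.

What should the swap on C7 do? The forecaster reasoned that the amino group stabilises the open-chain carbonyl compound by sharing its lone pair toward O1. It reasoned that this sharing would also make O1 a better nucleophile toward C8, which should help the closure. In the ring the nitrogen lone pair could only feed the new carbon-carbon double bond, and the forecaster thought this a weaker interaction than the one given up. The methyl group was expected to stabilise its reactant only mildly and to give up little on closure. The forecaster concluded that the stabilisation given up would outweigh the gain in nucleophilicity, so the methyl member should close more easily. It reasoned that part of the stabilisation would be recovered in the ring, so the gap should be small.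

Before any energies, the convention: what follows is electronic energy at ωB97M-V/def2-TZVP on geometries from B3LYP-D3(BJ)/def2-SVP in the gas phase wherever nothing else is named, with each barrier counted from the minimum at the reactant end of the path. On the order of the two barriers, the blind forecast that the methyl member would have the lower barrier holds: the barrier in electronic energy above the minimum at the reactant end of the path at ωB97M-V/def2-TZVP//B3LYP-D3(BJ)/def2-SVP in the gas phase for the methyl member, 46.0 kcal/mol, is lower than that for the amino member, 52.0 kcal/mol. Going from one member to the other, the calculation gives that the barrier in electronic energy above the minimum at the reactant end of the path at ωB97M-V/def2-TZVP//B3LYP-D3(BJ)/def2-SVP in the gas phase of the amino member lies 6.0 kcal/mol above that of the methyl member. On the size of that difference, the blind forecast of 2.0 kcal/mol for the gap by which the methyl member would lie below the other, both barriers taken in electronic energy above the minimum at the reactant end of the path at ωB97M-V/def2-TZVP//B3LYP-D3(BJ)/def2-SVP in the gas phase, came out 4.0 kcal/mol too small.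

Now the two transition states. For the terms used, by bond order is meant the Wiberg bond order in the IAO basis, by charge the IAO charge, at B3LYP-D3(BJ)/def2-SVP. As to where the saddle point lies along the path, the transition state is central in both members. The new bond and the two atoms it joins come next, and the calculation finds that the two members are about the same in the share of its change in bond order that C8-O1 has made, the charge on C8 and the charge on O1, all at the transition state. That leaves the question of where each step ends, and there the reaction energy in electronic energy between the minima at the two ends of the path at ωB97M-V/def2-TZVP//B3LYP-D3(BJ)/def2-SVP in the gas phase for the methyl member, 15.4 kcal/mol, is lower than that for the amino member, 29.4 kcal/mol.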